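`C[C:1]1(C)[S:7][CH:3]=[CH:6][CH:8]=[C:5]1c1cccc(Cl)c1`

The forecaster thought first of S7 and C1, the ring sulfur and the saturated carbon beside it. The step as drawn is `C[C:1]1(C)[S:7][CH:3]=[CH:6][CH:8]=[C:5]1c1cccc(Cl)c1>>C[C:1](C)=[C:5](c1cccc(Cl)c1)/[CH:8]=[CH:6]\[CH:3]=[S:7]`. The step drawn here, read from left to right, is a six-electron ring opening of a 2H-thiopyran, in which the bond from sulfur to the saturated ring carbon breaks, to an open-chain thiocarbonyl compound with a cis middle double bond. The ring of the drawn reactant has six atoms, one of them sulfur. C1 bears two methyl groups, and C5 bears the chlorophenyl ring. Reading the drawing from left to right, S7-C1 breaks, C1-C5 rises to a double bond, S7-C3 rises to a double bond and C8-C6 rises to a double bond. C5-C8 and C6-C3 drop to single bonds.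

The forecaster reasoned that a tertiary carbon-sulfur bond would be weaker and longer than a primary one. It expected the two methyl groups to stabilise the new alkene at C1. It also expected the aryl group on C5 to conjugate with the forming double bond and to ease the saddle point somewhat. The forecaster judged the thiocarbonyl end to be a poor sink for electrons. It concluded that the opening would run uphill in free energy. It inferred that the transition state would be late, with the breaking bond already well stretched. The forecaster assumed a normal carbon-sulfur single bond as the starting length, and it reasoned that the stretch at the saddle would be the one common to electrocyclic openings. For the barrier, the forecaster weighed the price of making a thiocarbonyl against the help from the tertiary centre and the aryl conjugation.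

Now to the computed structures, beginning with the breaking bond. The optimised geometries show an S7-C1 distance of 1.87 Å at the reactant end of the path and an S7-C1 distance of 2.65 Å at the transition state. The forecast of 2.35 Å for S7-C1 is 0.30 Å shorter than the calculated value.

How far has the rest of the ring moved at that point? The charges are IAO charges and the bond orders are of Wiberg's kind, in the IAO basis, at B3LYP-D3(BJ)/def2-SVP. The breaking bond comes out as S7-C1 with a bond order of 0.28 at the transition state. Around the ring stand S7-C3 with a bond order of 1.57, C1-C5 with a bond order of 1.42 and C8-C6 with a bond order of 1.47. The two bonds drawn double in the reactant appear as C5-C8 with a bond order of 1.30 and C6-C3 with a bond order of 1.35. S7-C1 stands at 73% of its change in bond order. The blind forecast that the transition state would be late holds: this is a late transition state.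

Next come the two atoms of the breaking bond, each at both points. The sulfur shows S7 with a charge of 0.17 e at the reactant end of the path and S7 with a charge of -0.06 e at the transition state. Its carbon partner shows C1 with a charge of -0.01 e at the reactant end of the path and C1 with a charge of 0.12 e at the transition state.

That leaves the energy of the step. What follows is free energy (low modes after Grimme, 1 atm) at ωB97M-V/def2-TZVP on geometries from B3LYP-D3(BJ)/def2-SVP in the gas phase wherever nothing else is named, with each barrier counted from the minimum at the reactant end of the path. The path runs in one stage. For the whole step, from ring to open chain, the calculation arrives at a reaction energy in free energy (low modes after Grimme, 1 atm) between the minima at the two ends of the path at ωB97M-V/def2-TZVP//B3LYP-D3(BJ)/def2-SVP in the gas phase that comes to 21.2 kcal/mol.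

What does a surrounding continuum do to the climb? Going from the gas phase to a conductor-like polarizable continuum model of toluene at B3LYP-D3(BJ)/def2-SVP, in electronic energy, moves the barrier, counted from the reactant at its lowest located minimum, by 0.2 kcal/mol, which counts as about the same. Going from the gas phase to a conductor-like polarizable continuum model of acetonitrile at B3LYP-D3(BJ)/def2-SVP, in electronic energy, moves the barrier, counted from the reactant at its lowest located minimum, by 0.5 kcal/mol, which counts as about the same.

The last question is how high the climb is, and the answer depends on the functional and basis set used. Keeping the structures of the saddle point and of the minima on both sides as B3LYP-D3(BJ)/def2-SVP gave them, the barrier in free energy (low modes after Grimme, 1 atm) above the minimum at the reactant end of the path in the gas phase is 21.2 kcal/mol at B3LYP-D3(BJ)/def2-SVP, 21.5 kcal/mol at B3LYP-D3(BJ)/def2-TZVP, 27.1 kcal/mol at M06-2X/6-31G(d), 27.3 kcal/mol at ωB97X-D/def2-SVP and 29.3 kcal/mol at ωB97M-V/def2-TZVP. The blind forecast of 27.0 kcal/mol for the barrier in free energy (low modes after Grimme, 1 atm) above the minimum at the reactant end of the path at ωB97M-V/def2-TZVP//B3LYP-D3(BJ)/def2-SVP in the gas phase lies 2.3 kcal/mol under the calculated value.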